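`CC[c:6]1o[cH:9][cH:7][cH:3]1.N#C/[CH:1]=[CH:5]/Cl`

What happens to the barrier when the group on C6 of a furan goes from ethyl to bromo?

I start with the structures. The ethyl member is `CCc1ccco1`, the bromo member is `Brc1ccco1`, and both meet the partner `N#C/C=C/Cl`. I write out the ethyl reaction with its labels: `CC[c:6]1o[cH:9][cH:7][cH:3]1.N#C/[CH:1]=[CH:5]/Cl>>CC[C@:6]12O[C@H:9]([CH:7]=[CH:3]1)[C@@H:1](C#N)[C@@H:5]2Cl`. Two bonds form, C6-C5 and C9-C1. C5 carries the chlorine and C1 carries the cyano group. C3-C7 rises to a double bond. C6-C3 drops to a single bond. C7-C9 drops to a single bond. C5-C1 drops to a single bond. The ring oxygen ends up as a bridge between C6 and C9.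

Now the change itself. The varied group sits directly on C6, and C6 gains a bond. C9 is the other ring carbon bonded to the oxygen. That leaves me three questions. How high is the barrier in each member? How long is C6-C5 at each transition state? Does C9-C1 respond to the change at all? I take them in that order and commit to each answer as it comes.

The barrier comes up now. What follows is electronic energy at ωB97M-V/def2-TZVP on geometries from B3LYP-D3(BJ)/def2-SVP in the gas phase wherever nothing else is named, with each barrier counted from the separated molecules. For this pair, from the ethyl member to the bromo member the barrier in electronic energy above the separated molecules at ωB97M-V/def2-TZVP//B3LYP-D3(BJ)/def2-SVP in the gas phase goes up by 1.6 kcal/mol, from 18.5 kcal/mol to 20.1 kcal/mol.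

On to the saddle points. In each member the reacting atoms form a ring of six atoms, and the shape is exo. The bond at the changed atom is my next stop, with C9-C1 beside it. In the optimised ethyl structure, C6-C5 at the transition state of the ethyl member, 1.99 Å, is shorter than C9-C1, 2.27 Å. Turning to the bromo member, C9-C1 at the transition state of the bromo member, 2.24 Å, is longer than C6-C5, 2.02 Å.

Now I set the two members side by side. Bond orders are Wiberg bond orders in the IAO basis, at B3LYP-D3(BJ)/def2-SVP. How far has each new bond come, and how long is C6-C5? In the calculation, the two members are about the same in the C6-C5 distance, the share of its change in bond order that C6-C5 has made and the share of its change in bond order that C9-C1 has made, all at the transition state. Where on the path do the saddle points sit? Here the transition state is central in both members.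

Where does the step end? I go to the bridged product. The reaction energy in electronic energy between the separate, relaxed molecules of the two sides at ωB97M-V/def2-TZVP//B3LYP-D3(BJ)/def2-SVP in the gas phase for the ethyl member, -16.1 kcal/mol, and that for the bromo member, -16.0 kcal/mol, are about the same.

One last look at the barrier pair. The barrier in electronic energy above the separated molecules at B3LYP-D3(BJ)/def2-SVP in the gas phase for the bromo member, 17.0 kcal/mol, is higher than that for the ethyl member, 15.4 kcal/mol.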